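`C[C:4]1=[CH:8][CH:9]=[CH:2]C1.FC(F)(F)[CH:7]=[O:6]>>C[C@@:4]12C[C@@H:2]([CH:9]=[CH:8]1)[C@H:7](C(F)(F)F)[O:6]2`

`C[C:4]1=[CH:8][CH:9]=[CH:2]C1.C[CH:7]=[O:6]>>C[C@@:4]12C[C@@H:2]([CH:9]=[CH:8]1)[C@H:7](C)[O:6]2`

Read from left to right, both reactions drawn here are of one class: each is a hetero-Diels-Alder reaction of a diene with a heterodienophile.

One group is all that differs between the two structures: C7 bears a trifluoromethyl group in the trifluoromethyl member and a methyl group in the methyl member. The diene in both is methylcyclopentadiene, a five-membered carbon ring with double bonds between C4 and C8 and between C2 and C9, a methyl group on C4, and a methylene carbon linking C2 and C4. The heterodienophile is trifluoroacetaldehyde in the trifluoromethyl member and acetaldehyde in the methyl member; in each, C7 carries one hydrogen and is double-bonded to O6. Two bonds form, C2-C7 and C4-O6, and no bond breaks outright. C7-O6 drops to a single bond, as do C2-C9 and C8-C4, while C9-C8 rises to a double bond. The changed group sits directly on C7, an atom that takes on a new bond, and O6 is one bond away from that atom. Each product is a bicyclic ether: its new six-membered ring runs C4, O6, C7, C2, C9, C8, and the methylene carbon bridges C2 and C4. C7 still bears its hydrogen and the varied group, and C4 its methyl group.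

The energies at both levels rest on the geometries optimised at B3LYP-D3(BJ)/def2-SVP; every barrier below is an electronic energy in the gas phase; the two barriers have one kind of zero: the separated molecules; gaps of 1.0 kcal/mol or less are left uncalled.

At B3LYP-D3(BJ)/def2-SVP the calculation gives 4.1 kcal/mol for the trifluoromethyl member and 16.2 kcal/mol for the methyl member; between the two lies a gap of 12.1 kcal/mol, the trifluoromethyl member being the lower.

At ωB97M-V/def2-TZVP one finds a barrier of 8.6 kcal/mol for the trifluoromethyl member and of 19.5 kcal/mol for the methyl member, a gap of 10.9 kcal/mol with the trifluoromethyl member as the lower.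

Between B3LYP-D3(BJ)/def2-SVP and ωB97M-V/def2-TZVP the two barriers move by +4.5 kcal/mol (the trifluoromethyl member) and +3.3 kcal/mol (the methyl member); with its sign, as the methyl member's barrier less the trifluoromethyl member's, the gap reads +12.1 kcal/mol and then +10.9 kcal/mol: a move of 1.2 kcal/mol.

Taking the counted pairs of the class together, 509 pairs of 516 reactions, by size, the median move is 5.1 kcal/mol for a barrier and 0.5 kcal/mol for a gap, and eight gaps of ten move by 0.9 kcal/mol or less; among the 357 pairs with a called gap at B3LYP-D3(BJ)/def2-SVP the order is the same at ωB97M-V/def2-TZVP for 331, the other way round for 1 and too close to call for 25; the count holds this pair too.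

When a further pair of the class is taken up, the gap at B3LYP-D3(BJ)/def2-SVP carries over to ωB97M-V/def2-TZVP as it is, within 0.9 kcal/mol in eight cases of ten; a single barrier is another matter: its median move, 5.1 kcal/mol, is at least twice the gap's, 0.5 kcal/mol; these numbers are on the change of level alone, not on how true either level is.

Here the gap moves by 1.2 kcal/mol and so lies beyond the 0.9 kcal/mol that eight of ten keep; the pair's order holds: the trifluoromethyl member has the lower barrier at B3LYP-D3(BJ)/def2-SVP and at ωB97M-V/def2-TZVP.

How often such an estimate holds was counted on some computed cases of the class; for further cases it may hold less often.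

The members are compared by their exo transition states, and the endo ones are left out.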